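Let us start with what stands on the board. Here is the cyclopentyl member as a labelled reaction: `C1CCC([C@@H:7]([CH:3]=[CH2:2])[S:1][C:4]#[N:8])C1>>C1CCC(/[CH:7]=[CH:3]/[CH2:2][N:8]=[C:4]=[S:1])C1`. Its partner is `[CH2:2]=[CH:3][C@H:7]([S:1][C:4]#[N:8])c1ccc(C(F)(F)F)cc1`, and that one ends as the product `FC(F)(F)c1ccc(/[CH:7]=[CH:3]/[CH2:2][N:8]=[C:4]=[S:1])cc1`. In both reactants C7 carries four things: a hydrogen, the sulfur S1 with its cyano group, the alkene carbon C3, and the group we have varied. That group is a saturated cyclopentyl ring in one molecule and a 4-(trifluoromethyl)phenyl ring in the other. The change therefore sits directly on a reacting atom, and nothing else differs between the two drawings except the handedness at C7, which does not affect the barriers.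

Now we read the bonds off the drawing. S1-C7 breaks, so C7 is the carbon that loses a bond. N8-C2 forms at the end of the allyl chain, two bonds away from C7. C7-C3 and S1-C4 rise to double bonds, C3-C2 drops to a single bond, and C4-N8 drops from a triple to a double bond. The reacting atoms form a ring of six atoms at the transition state.

What would one predict from these structures alone? The forecaster pictured C7 carrying partial positive charge at the transition state, with the sulfur fragment carrying partial negative charge. It reasoned that an aryl ring on C7 would delocalize that charge and bring the forming double bond into conjugation. The forecaster expected the para trifluoromethyl group to weaken this help without reversing its sign. The forecaster thought that a cyclopentyl group would give weaker help than the ring. It concluded that the 4-(trifluoromethyl)phenyl member would have the lower barrier, by a margin that the para group would reduce.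

What follows is electronic energy at ωB97M-V/def2-TZVP on geometries from B3LYP-D3(BJ)/def2-SVP in the gas phase wherever nothing else is named, with each barrier counted from the reactant at its lowest located minimum. On the direction of the effect, the blind forecast that the 4-(trifluoromethyl)phenyl member would have the lower barrier holds: the barrier in electronic energy above the reactant at its lowest located minimum at ωB97M-V/def2-TZVP//B3LYP-D3(BJ)/def2-SVP in the gas phase for the cyclopentyl member, 24.8 kcal/mol, is higher than that for the 4-(trifluoromethyl)phenyl member, 22.7 kcal/mol. The blind forecast of 2.0 kcal/mol for the gap by which the 4-(trifluoromethyl)phenyl member would lie below the other, both barriers taken in electronic energy above the reactant at its lowest located minimum at ωB97M-V/def2-TZVP//B3LYP-D3(BJ)/def2-SVP in the gas phase, came out 0.1 kcal/mol too small, which counts as a hit.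

For the pair on the board, the barrier in electronic energy above the reactant at its lowest located minimum at ωB97M-V/def2-TZVP//B3LYP-D3(BJ)/def2-SVP in the gas phase of the 4-(trifluoromethyl)phenyl member lies 2.1 kcal/mol below that of the cyclopentyl member. At the geometry's own level, the barrier in electronic energy above the reactant at its lowest located minimum at B3LYP-D3(BJ)/def2-SVP in the gas phase for the cyclopentyl member, 16.3 kcal/mol, is higher than that for the 4-(trifluoromethyl)phenyl member, 12.3 kcal/mol. At the end of the path, the reaction energy in electronic energy between the reactant and the product, each at its lowest located minimum at ωB97M-V/def2-TZVP//B3LYP-D3(BJ)/def2-SVP in the gas phase for the cyclopentyl member, -4.4 kcal/mol, is higher than that for the 4-(trifluoromethyl)phenyl member, -8.1 kcal/mol.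

We go now to the two transition states, and one convention comes along: the bond orders are of Wiberg's kind, in the IAO basis, at B3LYP-D3(BJ)/def2-SVP. The transition state is central in both members. We begin with the bond on the changed carbon, S1-C7, and keep its partner N8-C2 in view. The cyclopentyl member shows N8-C2 at 2.18 Å and S1-C7 at 2.66 Å at the transition state of the cyclopentyl member. The 4-(trifluoromethyl)phenyl member shows N8-C2 at 2.24 Å and S1-C7 at 2.66 Å at the transition state of the 4-(trifluoromethyl)phenyl member. The two members are about the same in the S1-C7 distance, the share of its change in bond order that N8-C2 has made and the share of its change in bond order that S1-C7 has made, all at the transition state.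

Which of the two bonds has come further within each member? At the transition state of the cyclopentyl member, N8-C2 is less advanced than S1-C7, and S1-C7 is further along than N8-C2 at the transition state of the 4-(trifluoromethyl)phenyl member.

Now we look at the other end of the chain, at N8-C2. N8-C2 at the transition state of the cyclopentyl member, 2.18 Å, is shorter than that bond at the transition state of the 4-(trifluoromethyl)phenyl member, 2.24 Å.

How does the barrier sit beside the N8-C2 distance at the transition state?

In this pair the lower barrier in electronic energy above the reactant at its lowest located minimum at ωB97M-V/def2-TZVP//B3LYP-D3(BJ)/def2-SVP in the gas phase goes with the longer N8-C2 distance at the transition state.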